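`[CuH:4]<-1(<-[CH:5](=[CH2:3]1)CN(c1nc2ccc(Cl)cc2s1)S(c1ccc(N)cc1)(=O)=O)<-[C:2]1N(c2c(C)cc(cc2C)C)CCN1c1c(C)cc(cc1C)C`

The organic partner is an allyl group on a sulfonamide nitrogen, and its alkene, C5 and C3, is held side-on by Cu4. Cu4 also bears the hydride H4 and the carbene carbon C2. The step reads: `[CuH:4]<-1(<-[CH:5](=[CH2:3]1)CN(c1nc2ccc(Cl)cc2s1)S(c1ccc(N)cc1)(=O)=O)<-[C:2]1N(c2c(C)cc(cc2C)C)CCN1c1c(C)cc(cc1C)C>>[Cu:4](<-[C:2]1N(c2c(C)cc(C)cc2C)CCN1c1c(cc(C)cc1C)C)[C@H:5](CN(S(c1ccc(N)cc1)(=O)=O)c1nc2ccc(cc2s1)Cl)[CH3:3]`.

The step is an insertion of an alkene into a copper-hydrogen bond that leaves copper on the inner carbon. The sulfonamide nitrogen also carries a chlorinated fused ring system containing sulfur and nitrogen, and its sulfonyl group ends in a phenyl ring with an amino group. The neural network potential OrbMol v2 yielded both geometries and energies; OrbMol v2 approximates ωB97M-V/def2-TZVPD, and a small network taught at that level on like steps corrected both geometries and energies.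

At the start Cu4 carries a dimesityl imidazolidinylidene carbene. Its ring is saturated, C2 lies between the ring nitrogens, and C2 stays on Cu4 across the whole step. In the drawing C3-H4 forms while Cu4-H4 and Cu4-C3 break. C5 keeps its bond to Cu4, and C5-C3 survives as a single bond. The drawing also gives C5 a defined configuration in the final form.

Which carbon of the alkene receives H4? The drawing set the direction of addition, the calculation did not find it, and the direction with Cu4 on C3 is not part of this account. Does the hydride meet the alkene before any other group of the molecule? Whether the hydride would take another group of the molecule first was not examined. Which spin state does the complex occupy? The complex was computed as a singlet throughout. The other steps of the cycle were not computed.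

The account of the shape begins with the bonds around H4. Cu4-H4 is 1.57 Å in the starting form and 1.61 Å at the top of the barrier, and at the top of the barrier C3-H4 stands at 1.57 Å. Cu4-C3 is 2.04 Å in the starting form and 2.03 Å at the top of the barrier. C5-C3 is 1.38 Å in the starting form and 1.45 Å at the top of the barrier. At the top of the barrier Cu4-C2 is 1.91 Å. In the final form Cu4 holds only C2 and C5, and C3 is a methyl carbon. No bond lengths are given for the end, as too few were checked.

The zero is the starting form, with gas-phase electronic energy. The step passes over a 13.4 kcal/mol barrier. The path was traced from a single initial conformer. The end lies 17.9 kcal/mol below the start, with a return barrier of 31.3 kcal/mol. Electronic energies include no zero-point energy, while a hydrogen moves in this step.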